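The reactant `O=[C:6]1[CH2:9]/[C:1](=C/OC(F)(F)F)[O:5]1` has a carbonyl oxygen on C6 with the methylene carbon C9 next to it, and on C1 an exocyclic double bond to a carbon that bears one hydrogen and a trifluoromethoxy group. The reaction as drawn is `O=[C:6]1[CH2:9]/[C:1](=C/OC(F)(F)F)[O:5]1>>O=[C:6]=[O:5].FC(F)(F)OC=[C:1]=[CH2:9]`. As drawn, from left to right, this step is a loss of carbon dioxide from a 4-alkylidene beta-lactone to an allene.

The ring of the reactant has four members: C1, C9, C6 and O5. C6 is the carbonyl carbon of the lactone, joined to C9 and to the ring oxygen O5. C1 is joined to the same two atoms, and O5 and C9 are not bonded to each other. C9 carries two hydrogens and no other group. The three fluorines stand on one carbon, and that carbon is linked to C1 through the ether oxygen and the exocyclic alkene carbon.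

Two bonds of the ring break, C9-C6 and O5-C1, and the ring comes apart into two fragments. C9-C1 rises to a double bond, and C6-O5 rises to a double bond. One fragment is carbon dioxide `O=[C:6]=[O:5]`, in which C6 now bears two double bonds to oxygen. The other is the allene `[CH2:9]=[C:1]=COC(F)(F)F`, in which C1 now bears two double bonds, one to C9 and one to the carbon with the trifluoromethoxy group, and C9 is a terminal methylene group.

On geometries from B3LYP-D3(BJ)/def2-SVP throughout: electronic energies in the gas phase, with barriers from the reactant at its lowest located minimum. At B3LYP-D3(BJ)/def2-SVP this step's barrier is 54.5 kcal/mol, at B3LYP-D3(BJ)/def2-TZVP 52.3 kcal/mol: a move by -2.2 kcal/mol. That move has a median of -3.7 kcal/mol in its class (39 steps computed alike) and runs from -4.1 kcal/mol to -3.1 kcal/mol in eight of ten: this step lies over the upper end of that span. The barrier at B3LYP-D3(BJ)/def2-SVP with the class's median added came within 0.6 kcal/mol of the barrier at B3LYP-D3(BJ)/def2-TZVP in eight of ten or more of these steps: allow for as much on a next step of the class. On this step itself 54.5 kcal/mol with the median added gives 50.8 kcal/mol, 1.5 kcal/mol from the 52.3 kcal/mol at B3LYP-D3(BJ)/def2-TZVP: outside that allowance; with nothing added the two barriers lie 2.2 kcal/mol apart; this step is itself among the 39 steps counted.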